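Bonds to make and break in `CC[N:7]1[C@H](CO)[CH2:1]1>>CC[NH+:7]1[C@H](CO)[CH-:1]1`: N7-H1 forms, C1-H1 breaks. The steps classed with this one are steps that start from one molecule, taken from two public data sets and computed anew; they share one pattern of bonds with it: a hydrogen-nitrogen bond forms and a carbon-hydrogen bond breaks. The class takes in which changing bonds share an atom and leaves out all else in a structure; in size the members go up to 9 non-hydrogen atoms. The reactant is a saturated three-membered ring made of one nitrogen and two carbons. Its nitrogen, N7, carries an ethyl group and has no hydrogen of its own; it is neutral as drawn, with three bonds, to the ethyl carbon and the two ring carbons. C1 is the ring's methylene carbon, bonded to N7 and to the third ring atom, and H1 is one of its two hydrogens. That third ring atom is unlabelled: a stereocentre with one hydrogen and a hydroxymethyl group. N7 and C1 are direct neighbours in the ring, and H1 passes from one to the other within this single molecule, with no second partner involved. In the product H1 is new on N7, which now bears a formal positive charge. C1 now bears one hydrogen and a formal negative charge, on the ring atom next to N7. The two formal charges cancel, leaving the molecule neutral overall. One level throughout, B3LYP-D3(BJ)/def2-SVP, gas phase, geometries and harmonic frequencies included; in this class one molecule passes through the saddle point; each barrier is taken from the minimum at the reactant end of the path. No vibration is ever at rest; what all of them keep at absolute zero is the zero-point energy, and its change enters the barrier. A correction of -3.7 kcal/mol leads from this step's barrier of 72.2 kcal/mol in electronic energy to 68.5 kcal/mol with zero-point energy. Over 197 counted steps of the class: a median correction of -3.7 kcal/mol, -4.3 kcal/mol to -3.2 kcal/mol for four in five; this step's correction lies inside that range. Taking 3.7 kcal/mol off the electronic barrier of each of these steps gave the one with zero-point energy to within 0.6 kcal/mol in at least four cases in five: the margin to keep. For this step the median correction gives 68.5 kcal/mol, the computed barrier 68.5 kcal/mol: a gap of 0.0 kcal/mol, inside the margin.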